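`O=c1o[cH:2][cH:8][cH:6][cH:9]1.C[Se][CH:1]=[CH2:5]>>C[Se][C@H:1]1[C@@H:9]2C(=O)O[C@@H:2]([CH:8]=[CH:6]2)[CH2:5]1`

`O=c1o[cH:2][cH:8][cH:6][cH:9]1.Cc1ccc([CH:1]=[CH2:5])cc1>>Cc1ccc([C@H:1]2[C@@H:9]3C(=O)O[C@@H:2]([CH:8]=[CH:6]3)[CH2:5]2)cc1`

One class holds both reactions shown: taken from left to right as drawn, either one is a Diels-Alder reaction of a 2-pyrone with an alkene.

The group on C1 is the single change between the two reactions: a selenium atom carrying a methyl group in the methylseleno member, and a benzene ring carrying a methyl group opposite its point of attachment in the 4-methylphenyl member. Two molecules stand on the left-hand side of each reaction: the pyrone, whose ring runs from the ring oxygen through C2, C8, C6 and C9 to the carbonyl carbon, and an alkene with the double bond C1-C5, in which C5 is a methylene end. One molecule stands on the right-hand side, a bridged bicyclic lactone. Its carbon ring has six members, and the ester unit spans that ring as a bridge. Two bonds form, C9-C1 and C2-C5, and no pair of bonded atoms comes apart. C1-C5 drops to a single bond. C9-C6 and C8-C2 each drop to a single bond, and C6-C8 rises to a double bond. On the left-hand side, the changed group stands on the alkene carbon C1; on the right-hand side, it stands on the same atom, now a ring carbon bonded to C9 and C5. The atom bonded to C1 is selenium in the methylseleno member and a benzene ring carbon in the 4-methylphenyl member; neither methyl group is bonded to an atom whose bonds change.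

Right-hand side less left-hand side, taken between the separate, relaxed molecules of the two sides: that is either member's reaction energy; the level B3LYP-D3(BJ)/def2-SVP and the gas phase are common to the four reaction energies; a difference of 1.0 kcal/mol or less is too close to call; above that, the lower reaction energy is the more negative or less positive one; the four numbers rest on the structures optimised at B3LYP-D3(BJ)/def2-SVP, on which the harmonic frequencies are computed at the same level; each free energy is that of ideal gases at 1 atm and 298.15 K; both reactions join two molecules into one; the entropy lost with the free motion of two molecules enters only the free energy, with a plus sign. Taken in electronic energy, the reaction energy is -25.4 kcal/mol in the methylseleno member's case and -23.3 kcal/mol in the 4-methylphenyl member's: a difference of 2.1 kcal/mol, and the methylseleno member lies lower. In free energy the methylseleno member shows a reaction energy of -7.5 kcal/mol, the 4-methylphenyl member one of -4.6 kcal/mol; the difference comes to 2.9 kcal/mol, and the lower value belongs to the methylseleno member. Subtracting the methylseleno member's reaction energy from the 4-methylphenyl member's gives the energy of a formal exchange: the 4-methylphenyl member's reaction forwards, the methylseleno member's backwards. Between electronic energy and free energy the shifts in reaction energy are +17.9 kcal/mol for the methylseleno member, +18.7 kcal/mol for the 4-methylphenyl member: the difference goes from +2.1 kcal/mol to +2.9 kcal/mol, a change of 0.8 kcal/mol. In this class, where 168 pairs of 123 reactions are counted, 0.3 kcal/mol is the median size of a difference's change, 18.7 kcal/mol that of a reaction energy's shift; in eight pairs out of ten the change is 0.7 kcal/mol or less; a lower member is named in electronic energy in 118 pairs; in free energy that member stays lower in 105, gives way in none, and the call is too close in 13; this pair is one of the pairs counted for the class. For a pair of the class that was not counted, take the difference in free energy to be its value in electronic energy: within 0.7 kcal/mol of that value eight times out of ten; of the 118 ranked pairs the ranking survives in 105; a difference changes by 0.3 kcal/mol in the median, a reaction energy on its own shifts by 18.7 kcal/mol: at least twice as much; what is measured is the change of the kind of energy, not the error of the harmonic treatment. In this pair the difference changes by 0.8 kcal/mol, outside the rule's 0.7 kcal/mol; and the methylseleno member keeps the lower reaction energy from electronic energy to free energy.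

How often such an estimate holds was counted on some computed cases of the class; for further cases it may hold less often.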